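Which bonds change in the reaction `C[C:1]#[N+:2][O-:8].COC(=O)[C:9](OC(C)=O)=[CH2:4]>>COC(=O)[C@:9]1(OC(C)=O)[O:8][N:2]=[C:1](C)[CH2:4]1`, which ring results, and how high is the barrier at its saddle point?

Two bonds have to be made, C1-C4 and O8-C9, and none has to be broken outright. The partner on the left is a chain of three atoms, C1, N2 and O8, with a methyl group on C1. C1 is triple-bonded to N2, N2 carries a positive formal charge, and O8, joined to N2 by a single bond, carries a negative one. The other partner holds a double bond between C4 and C9. C4 is a methylene end with two hydrogens. C9 carries two groups: a methyl ester group, bound through its carbonyl carbon, and an acetoxy group, bound through oxygen. The chain offers its two ends, C1 and O8, and the double bond offers its two ends, C4 and C9. The drawn product pairs them in one way: C1 with C4, O8 with C9. In the same step, C1-N2 drops to a double bond and C4-C9 drops to a single bond. N2-O8 is drawn as a single bond on both sides of the arrow, and the product shows no formal charge on N2 or O8. No hydrogen moves and no atom leaves, so every atom of both partners ends up in the product.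

The product holds a ring of five atoms, running O8, N2, C1, C4, C9 and back to O8. The methyl group stays on C1, and C4 is now a ring methylene between C1 and C9. C9 bears O8, C4 and both of its groups, four different substituents, and the product is drawn with one configuration at that centre. At the saddle point the reacting atoms form a ring of five atoms, and the carbonyl group of the methyl ester is s-cis to the reacting C4-C9 double bond. What is left to settle is the height of the barrier on the way to the product.

No structure was relaxed in a solvent: each number there rests on single points at the gas-phase geometries and is set against the gas phase; energies are electronic, at B3LYP-D3(BJ)/def2-SVP, the barrier counted from the complex of the two partners; 0.5 kcal/mol or less counts as about the same.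

The calculation finds a barrier of 16.1 kcal/mol in the gas phase.

The conductor-like model lowers the barrier by 1.8 kcal/mol in acetonitrile and lowers it by 0.9 kcal/mol in toluene.

SMD lowers the barrier by 1.7 kcal/mol in acetonitrile and lowers it by 0.8 kcal/mol in toluene.

Which of the two continuum models is used, the conductor-like one or SMD, moves the barrier by no more than 0.5 kcal/mol for either solvent.

Charges are IAO charges.

The labelled atoms are C1, the carbon with the methyl group, N2 and O8 of the three-atom chain, C4, the methylene end, and C9, the carbon with the two oxygen-bearing groups; C1-C4 and O8-C9 form, C1-N2 drops to a double bond, C4-C9 drops to a single bond, and N2-O8 is single as drawn on both sides.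

Signs aside, the labelled atoms bear about as much charge at the transition state as at the reactant end of the path: within 0.10 e.

Of every 100 of the 8,461 steps computed alike whose labelled atoms bear about as much charge, signs aside, at the transition state, within 0.10 e, acetonitrile in the conductor-like model lowers the barrier in 54, leaves it about the same in 33 and raises it in 13: this step is one of the 54 with the lower barrier; in SMD acetonitrile lowers this step's barrier.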